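`C[CH2:5][OH:3].N[C:7]#[CH:6]`

Two bonds have to be made and two broken: H5-C7 forms and H3-C6 forms, while C5-H5 breaks and O3-H3 breaks. The reaction is `C[CH2:5][OH:3].N[C:7]#[CH:6]>>C[CH:5]=[O:3].N[CH:7]=[CH2:6]`. In the alcohol `C[CH2:5][OH:3]` the two hydrogen atoms that leave sit on neighbouring atoms, H5 on the carbon C5 and H3 on the oxygen O3. In the alkyne `N[C:7]#[CH:6]` the two atoms that receive them are neighbours as well, C7 bearing the amino group and C6 being the terminal carbon. Once both hydrogen atoms have left, C5-O3 rises to a double bond and the aldehyde `C[CH:5]=[O:3]` results. In the other molecule C7-C6 drops to a double bond, which gives the enamine `[CH2:6]=[CH:7]N`. Counting round the reacting atoms, C5, H5, C7, C6, H3 and O3 form a ring of six atoms at the saddle point.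

The drawn structures settle which bonds change, but they carry no energy. How high does this saddle point lie above the two molecules, and what does the exchange of two hydrogen atoms release or cost? For the answers, the level is B3LYP-D3(BJ)/def2-SVP in the gas phase and the energies are given in electronic energy, unless something else is named; a barrier is counted from the separated molecules. On its own geometries the calculation gives a 23.5 kcal/mol barrier in electronic energy above the separated molecules at B3LYP-D3(BJ)/def2-SVP in the gas phase. For the step as a whole it gives a reaction energy in electronic energy between the separate, relaxed molecules of the two sides at B3LYP-D3(BJ)/def2-SVP in the gas phase that comes to -34.7 kcal/mol.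

How much do these two numbers move when the saddle point and the minima on both sides are kept as optimised and only the energy is evaluated anew? The variant whose name lacks the dispersion label comes next, and the calculation gives a 27.4 kcal/mol barrier in electronic energy above the separated molecules at B3LYP/def2-SVP//B3LYP-D3(BJ)/def2-SVP in the gas phase. Against the starting value, in electronic energy in the gas phase, the change from B3LYP-D3(BJ)/def2-SVP to B3LYP/def2-SVP//B3LYP-D3(BJ)/def2-SVP raises the barrier, counted from the separated molecules, by 3.9 kcal/mol. The accompanying result for the step is a reaction energy in electronic energy between the separate, relaxed molecules of the two sides at B3LYP/def2-SVP//B3LYP-D3(BJ)/def2-SVP in the gas phase that comes to -34.5 kcal/mol.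

The two remaining levels share a basis set of a different name. For one of them the calculation gives a 36.1 kcal/mol barrier in electronic energy above the separated molecules at M06-2X/def2-TZVP//B3LYP-D3(BJ)/def2-SVP in the gas phase, and in electronic energy in the gas phase, the change from B3LYP-D3(BJ)/def2-SVP to M06-2X/def2-TZVP//B3LYP-D3(BJ)/def2-SVP raises the barrier, counted from the separated molecules, by 12.7 kcal/mol. Beside this barrier stands a reaction energy in electronic energy between the separate, relaxed molecules of the two sides at M06-2X/def2-TZVP//B3LYP-D3(BJ)/def2-SVP in the gas phase that comes to -28.1 kcal/mol. For the other the calculation gives a 34.5 kcal/mol barrier in electronic energy above the separated molecules at ωB97M-V/def2-TZVP//B3LYP-D3(BJ)/def2-SVP in the gas phase. It also gives a reaction energy in electronic energy between the separate, relaxed molecules of the two sides at ωB97M-V/def2-TZVP//B3LYP-D3(BJ)/def2-SVP in the gas phase that comes to -31.3 kcal/mol. As for the barrier, in electronic energy in the gas phase, the change from B3LYP-D3(BJ)/def2-SVP to ωB97M-V/def2-TZVP//B3LYP-D3(BJ)/def2-SVP raises the barrier, counted from the separated molecules, by 11.0 kcal/mol.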